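The bonds to be made and broken go by the atom labels of this drawing: `CC(=O)[N-:4][N+:2](C)=[CH2:6].C[C:5]#[CH:8]>>CC(=O)[N:4]1[N:2](C)[CH2:6][CH:8]=[C:5]1C`. The step drawn here, read from left to right, is a 1,3-dipolar cycloaddition of an azomethine imine to an alkyne. Two bonds have to be made, C6-C8 and N4-C5. No bond breaks in the drawing: C6-N2 drops to a single bond, and C8-C5 drops from a triple to a double bond.

The molecule on the left, `[CH2:6]=[N+:2](C)[N-:4]C(C)=O`, has its three reacting heavy atoms in a row: N4 is joined to N2, and N2 is joined to C6. N4 carries the formal negative charge, and its one other substituent is an acetyl group. N2 carries the formal positive charge and a methyl group, and it is double-bonded to C6. C6 is a methylene end with two hydrogens and nothing else on it.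

The partner, `[CH:8]#[C:5]C`, is propyne. Its triple bond runs between C5 and C8. C8 is the open end of the alkyne and bears one hydrogen, and C5 bears the methyl group.

As drawn, the two molecules are joined in one particular sense: the methylene end C6 goes to the hydrogen-bearing C8, and the acetyl-bearing N4 goes to the methyl-bearing C5.

The product, `CC(=O)[N:4]1[C:5](C)=[CH:8][CH2:6][N:2]1C`, is uncharged and holds a new five-membered ring of N4, N2, C6, C8 and C5. In that ring, N4 keeps its acetyl group and N2 its methyl group, C6 is a ring methylene, and C8 and C5 are the two alkene carbons, with one hydrogen on C8 and the methyl group on C5.

B3LYP-D3(BJ)/def2-SVP, gas phase, for energies, geometries and harmonic frequencies alike; in this class two molecules meet at the saddle point, and both barriers count from the separated molecules. Vibrations keep half a quantum each even at absolute zero: the zero-point energy; its change on the way to the saddle point goes into the barrier. A correction of +1.1 kcal/mol leads from 8.8 kcal/mol in electronic energy to 9.9 kcal/mol with zero-point energy. In the 54 reactions counted for this class the median correction is +1.0 kcal/mol, four in five from +0.7 kcal/mol to +1.2 kcal/mol. Adding 1.0 kcal/mol to the electronic barrier of each of these reactions gave the one with zero-point energy to within 0.3 kcal/mol in at least four cases in five: the margin to keep. Here: 8.8 kcal/mol plus 1.0 kcal/mol makes 9.8 kcal/mol, against 9.9 kcal/mol computed: 0.1 kcal/mol apart, inside the margin.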